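Question: for the addition of `CC(=O)[CH:6]=[N+:4]=[N-:2]` to `C/[CH:3]=[CH:5]/SC`, how does the computed barrier differ from one level of theory to another when the structures are kept as optimised?

At the saddle point the reacting atoms C6, N4, N2, C5 and C3 form a ring of five atoms, with the acetyl carbonyl group in the s-trans arrangement relative to the C6-N4 double bond. The labelled equation is `CC(=O)[CH:6]=[N+:4]=[N-:2].CS/[CH:5]=[CH:3]/C>>CS[C@@H:5]1[N:2]=[N:4][C@H:6](C(C)=O)[C@H:3]1C`. In the diazo compound `CC(=O)[CH:6]=[N+:4]=[N-:2]` the carbon C6 carries the acetyl group and is bonded to N4, which is bonded to the terminal N2. In the alkene `CS/[CH:5]=[CH:3]/C` the carbon C5 carries the methylthio group and C3 a methyl group. Two bonds form: C6-C3 is a new bond between the two carbon ends, and N2-C5 is a new bond from the terminal nitrogen to the sulfur-bearing carbon. Within the partners, C6-N4 drops to a single bond and C3-C5 drops to a single bond. The product `CS[C@@H]1N=N[C@H](C(C)=O)[C@H]1C` holds all five atoms in one ring.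

What is open is this: what does each other level do to the barrier, and how high is the barrier at each? The convention comes next: barriers are counted from the separated molecules; unless something else is named they are given in electronic energy, in the gas phase, at B3LYP-D3(BJ)/def2-SVP. That level is also the one at which the saddle point and the minima on both sides were optimised; every other level is a single point on those structures.

The shifts are taken by level name, beginning with the level that shares the basis set of the optimisation. In electronic energy in the gas phase, the change from B3LYP-D3(BJ)/def2-SVP to B3LYP/def2-SVP//B3LYP-D3(BJ)/def2-SVP raises the barrier, counted from the separated molecules, by 9.8 kcal/mol. In electronic energy in the gas phase, the change from B3LYP-D3(BJ)/def2-SVP to M06-2X/def2-TZVP//B3LYP-D3(BJ)/def2-SVP raises the barrier, counted from the separated molecules, by 7.1 kcal/mol. In electronic energy in the gas phase, the change from B3LYP-D3(BJ)/def2-SVP to PBE0-D3(BJ)/def2-TZVP//B3LYP-D3(BJ)/def2-SVP raises the barrier, counted from the separated molecules, by 2.7 kcal/mol. In electronic energy in the gas phase, the change from B3LYP-D3(BJ)/def2-SVP to ωB97M-V/def2-TZVP//B3LYP-D3(BJ)/def2-SVP raises the barrier, counted from the separated molecules, by 5.0 kcal/mol. In electronic energy in the gas phase, the change from B3LYP-D3(BJ)/def2-SVP to ωB97X-D/6-311+G(d,p)//B3LYP-D3(BJ)/def2-SVP raises the barrier, counted from the separated molecules, by 4.6 kcal/mol.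

How high, then, is the barrier itself at each level? For this one saddle point, with the saddle point and the minima on both sides kept as optimised at B3LYP-D3(BJ)/def2-SVP, the barrier in electronic energy above the separated molecules in the gas phase comes to 13.8 kcal/mol at B3LYP-D3(BJ)/def2-SVP, 23.7 kcal/mol at B3LYP/def2-SVP, 20.9 kcal/mol at M06-2X/def2-TZVP, 16.5 kcal/mol at PBE0-D3(BJ)/def2-TZVP, 18.8 kcal/mol at ωB97M-V/def2-TZVP and 18.4 kcal/mol at ωB97X-D/6-311+G(d,p).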